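The bonds to make in `Clc1ccc([C:9]#[N+:4][S-:7])cc1.c1csc([C:2]#[CH:6])c1>>Clc1ccc(-[c:9]2[n:4][s:7][cH:6][c:2]2-c2cccs2)cc1` are C9-C2 and S7-C6; the bonds to take down from triple are C9-N4 and C2-C6. The step drawn here, read from left to right, is a 1,3-dipolar cycloaddition of a nitrile sulfide to an alkyne. Note to self: keep the two molecules straight. The dipole is `[S-:7][N+:4]#[C:9]c1ccc(Cl)cc1`. Its reacting chain runs C9, N4, S7: C9 carries a phenyl ring, N4 is triple-bonded to C9 and singly bonded to S7, and the formal charges are plus on N4 and minus on S7. The phenyl ring has six carbons and carries chlorine para to C9, and that chlorine is on no reacting atom. The alkyne is `[CH:6]#[C:2]c1cccs1`. C2 and C6 are joined by its triple bond, C6 is the terminal carbon and carries the hydrogen, and C2 carries a thiophene ring through the ring carbon next to the thiophene sulfur. Mind the two sulfurs: S7 is the reacting one, and the thiophene sulfur takes part in no bond change. The pairing as drawn puts C9 on C2, the carbon with the thiophene, and S7 on C6, the carbon with the hydrogen. The product `Clc1ccc(-[c:9]2[n:4][s:7][cH:6][c:2]2-c2cccs2)cc1` carries no formal charges and has a new five-membered ring, an isothiazole, made of C9, N4, S7, C6 and C2, with the original nitrogen-sulfur link kept inside it. C9 now bears the chlorophenyl group, C2 the thiophene ring, and C6 its hydrogen with S7 as a new neighbour. On geometries from B3LYP-D3(BJ)/def2-SVP throughout: electronic energies in the gas phase, with barriers from the separated molecules. This step's barrier reads 5.6 kcal/mol at B3LYP-D3(BJ)/def2-SVP and 9.7 kcal/mol at ωB97M-V/def2-TZVP, a move by +4.1 kcal/mol. Eight of ten of the 298 steps of its class computed alike show a move between +3.2 kcal/mol and +5.3 kcal/mol, with a median of +3.9 kcal/mol: this step lies inside that span. Add the class's median to a barrier at B3LYP-D3(BJ)/def2-SVP: in eight of ten or more of these steps the sum lay within 1.4 kcal/mol of the barrier at ωB97M-V/def2-TZVP; on a next step of the class allow for as much. Tried on this step: 9.5 kcal/mol expected, 9.7 kcal/mol found at ωB97M-V/def2-TZVP: off by 0.2 kcal/mol, inside the allowance.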